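`O=[N+]([O-])/[CH:5]=[CH:6]/[CH:4]=[CH2:3].Brc1ccc(C[CH:9]=[O:8])cc1`

Six atoms make up the ring in which the bonds change, C5, C6, C4, C3, O8 and C9, and the step as drawn is `O=[N+]([O-])/[CH:5]=[CH:6]/[CH:4]=[CH2:3].Brc1ccc(C[CH:9]=[O:8])cc1>>O=[N+]([O-])[C@H:5]1[CH:6]=[CH:4][CH2:3][O:8][C@H:9]1Cc1ccc(Br)cc1`. The step drawn here, read from left to right, is a hetero-Diels-Alder reaction of a diene with a heterodienophile. Two bonds form, C5-C9 and C3-O8. C9-O8, C5-C6 and C4-C3 each drop to a single bond, and C6-C4 rises to a double bond. The transition state on this path is endo.

What has to be known before anyone quotes a height for this saddle point? Which kind of energy is meant, and how far does the number move with that choice? How far does it move with the level, and with a surrounding medium?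

To fix the terms, the level is ωB97M-V/def2-TZVP//B3LYP-D3(BJ)/def2-SVP in the gas phase, the energies are given in electronic energy and a barrier is counted from the separated molecules, unless something else is named. On that footing the calculation finds a barrier that comes to 20.2 kcal/mol in electronic energy above the separated molecules at ωB97M-V/def2-TZVP//B3LYP-D3(BJ)/def2-SVP in the gas phase.

Where does the barrier stand once zero-point energy is counted? The step then has a barrier that comes to 22.8 kcal/mol in electronic energy with zero-point energy above the separated molecules at ωB97M-V/def2-TZVP//B3LYP-D3(BJ)/def2-SVP in the gas phase. The next kind of energy brings a barrier that comes to 21.7 kcal/mol in enthalpy above the separated molecules at ωB97M-V/def2-TZVP//B3LYP-D3(BJ)/def2-SVP in the gas phase.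

The free energy of activation is the difference in Gibbs free energy between the saddle point and the starting molecules, the quantity that enters the rate constant of transition state theory. With every mode harmonic, the step shows a barrier that comes to 37.4 kcal/mol in free energy (harmonic, 1 atm) above the separated molecules at ωB97M-V/def2-TZVP//B3LYP-D3(BJ)/def2-SVP in the gas phase. What does the standard state do to that figure? Its counterpart is a barrier that comes to 35.5 kcal/mol in free energy (harmonic, 1 M) above the separated molecules at ωB97M-V/def2-TZVP//B3LYP-D3(BJ)/def2-SVP in the gas phase.

And the treatment of the low modes? Here the step has a barrier that comes to 38.1 kcal/mol in free energy (low modes after Grimme, 1 atm) above the separated molecules at ωB97M-V/def2-TZVP//B3LYP-D3(BJ)/def2-SVP in the gas phase. The other standard state goes with a barrier that comes to 36.2 kcal/mol in free energy (low modes after Grimme, 1 M) above the separated molecules at ωB97M-V/def2-TZVP//B3LYP-D3(BJ)/def2-SVP in the gas phase.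

Does the functional alter the answer, with the structures held fixed? In the calculation, level after level on the same structures (the saddle point and the minima on both sides, from B3LYP-D3(BJ)/def2-SVP), the barrier in electronic energy above the separated molecules in the gas phase reads 13.4 kcal/mol at B3LYP-D3(BJ)/def2-SVP, 26.3 kcal/mol at B3LYP/6-31G(d), 20.0 kcal/mol at M06-2X/def2-TZVP, 16.4 kcal/mol at PBE0-D3(BJ)/def2-TZVP and 20.2 kcal/mol at ωB97M-V/def2-TZVP. Each level can also be set against the level of the geometry. Going from B3LYP-D3(BJ)/def2-SVP to B3LYP/6-31G(d)//B3LYP-D3(BJ)/def2-SVP, in electronic energy in the gas phase, raises the barrier, counted from the separated molecules, by 12.9 kcal/mol. Likewise, going from B3LYP-D3(BJ)/def2-SVP to M06-2X/def2-TZVP//B3LYP-D3(BJ)/def2-SVP, in electronic energy in the gas phase, raises the barrier, counted from the separated molecules, by 6.6 kcal/mol. In the same way, going from B3LYP-D3(BJ)/def2-SVP to PBE0-D3(BJ)/def2-TZVP//B3LYP-D3(BJ)/def2-SVP, in electronic energy in the gas phase, raises the barrier, counted from the separated molecules, by 3.0 kcal/mol.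

The last question concerns the surrounding medium. Going from the gas phase to a conductor-like polarizable continuum model of acetonitrile at B3LYP-D3(BJ)/def2-SVP, in electronic energy, raises the barrier, counted from the separated molecules, by 4.2 kcal/mol, and going from the gas phase to the SMD (solvation model based on density) continuum model of acetonitrile at B3LYP-D3(BJ)/def2-SVP, in electronic energy, raises the barrier, counted from the separated molecules, by 3.9 kcal/mol. Likewise, going from the gas phase to a conductor-like polarizable continuum model of toluene at B3LYP-D3(BJ)/def2-SVP, in electronic energy, raises the barrier, counted from the separated molecules, by 2.2 kcal/mol, and going from the gas phase to the SMD (solvation model based on density) continuum model of toluene at B3LYP-D3(BJ)/def2-SVP, in electronic energy, raises the barrier, counted from the separated molecules, by 2.7 kcal/mol.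

The step shows a -15.0 kcal/mol reaction energy in electronic energy between the minima at the two ends of the path at ωB97M-V/def2-TZVP//B3LYP-D3(BJ)/def2-SVP in the gas phase. The path has a -12.0 kcal/mol reaction energy in electronic energy between the minima at the two ends of the path at B3LYP-D3(BJ)/def2-SVP in the gas phase.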